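When methane adds across a three-atom unit of carbon, nitrogen and carbon, how far has each of the new bonds come at the saddle point, and what does the climb cost? The reaction is `C[C-:9](C)[NH+:1]=[CH2:4].[CH4:3]>>C[CH:9](C)[NH:1][CH2:4][CH3:3]`. To name the two molecules, partner A is `[CH2:4]=[NH+:1][C-:9](C)C`, which bears N1, C4 and C9, and partner B is `[CH4:3]`, which bears C3 and H3. In partner A the nitrogen N1 carries a formal positive charge and one hydrogen; it is drawn with a double bond to the methylene carbon C4 and a single bond to C9, which carries two methyl groups and a formal negative charge. Partner B has four equivalent bonds from carbon to hydrogen, and one of them is involved here. The product is a secondary amine in which N1 links an ethyl group and an isopropyl group. The drawn structures fix the bookkeeping. C3-H3 breaks. C9-H3 forms. C4-C3 forms. C4-N1 drops to a single bond. The formal charges on N1 and C9 vanish. The reacting atoms C9, N1, C4, C3 and H3 form a ring of five atoms at the transition state.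

What does this ring look like in the optimised saddle point? It has C9-H3 at 1.33 Å and C4-C3 at 2.54 Å and C3-H3 at 1.49 Å at the transition state. For reference, the path starts with C3-H3 measuring 1.10 Å at the reactant end of the path, and its other end shows C9-H3 measuring 1.11 Å at the product end of the path and C4-C3 measuring 1.53 Å. How do these distances translate into bonding? Here the bond orders are of Wiberg's kind, in the IAO basis and the charges are IAO charges, at B3LYP-D3(BJ)/def2-SVP. On that scale the bond order of C9-H3 at the transition state, 0.52, is larger than that of C4-C3, 0.38, and at the transition state, C9-H3 is further along than C4-C3. The bond being given up appears as C3-H3 with a bond order of 0.43 at the transition state. Where does the saddle point lie between the two ends? Computed progress shows that the three forming and breaking bonds have made 50% of their change in bond order on average, and this is a central transition state. Which motion carries the system over the top? The vibrational analysis yields a single imaginary frequency of 1264i cm-1; in it C3-H3 makes up 55% of the stretching of the three forming and breaking bonds in the imaginary mode, while C4-C3 makes up 1% of the stretching of the three forming and breaking bonds in the imaginary mode.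

Which partner gives electrons? By the fragment charges, partner A has given up 0.12 e of charge at the transition state.

How high is the barrier? For what comes next, energies are given in electronic energy at ωB97M-V/def2-TZVP//B3LYP-D3(BJ)/def2-SVP in the gas phase, unless something else is named, and a barrier is counted from the separated molecules. What does it cost to bend each partner into shape? In the calculation, the electronic distortion energy of partner B at B3LYP-D3(BJ)/def2-SVP in the gas phase, 39.8 kcal/mol, is larger than that of partner A, 26.9 kcal/mol. The balance is that the 26.9 kcal/mol of electronic energy to distort partner A, the 39.8 kcal/mol of electronic energy to distort partner B and the electronic interaction energy of -29.6 kcal/mol between them add up to the barrier of 37.1 kcal/mol in electronic energy above the separated molecules at B3LYP-D3(BJ)/def2-SVP in the gas phase. Across the three methods, with the saddle point and the minima on both sides kept as optimised at B3LYP-D3(BJ)/def2-SVP, the barrier in electronic energy above the separated molecules in the gas phase comes to 37.1 kcal/mol at B3LYP-D3(BJ)/def2-SVP, 40.1 kcal/mol at M06-2X/def2-TZVP and 38.5 kcal/mol at ωB97M-V/def2-TZVP.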